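At the reactant end of the path stands `CCCC#[N+][C-](C)C=C(C)C`, and the step to be followed from it is drawn as `CCC[C:2]#[N+:9][C-:10](C)[CH:7]=[C:4](C)[CH3:1]>>CCC/[CH:2]=[N:9]/[C:10](C)=[CH:7]\[C:4](C)=[CH2:1]`. The step drawn here, read from left to right, is a [1,6] shift of hydrogen from a methyl group, cis to the dipole on the far carbon of the vinyl group, to the nitrile carbon of a C-vinyl nitrile ylide, giving a 2-azatriene.

In the reactant, the nitrile carbon C2 bears the propyl group and N9 bears the formal positive charge. N9 links C2 to C10, which carries a methyl group and the formal negative charge. From C10 the chain continues through C7 to C4, and C4 bears a methyl group as well as the methyl carbon C1, which holds H1. Counted along this chain, C1, C4, C7, C10, N9 and C2 make six atoms, and H1 stands on one end of it while the other end is its destination.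

The drawing requires one bond to break and one to form: H1-C1 breaks and H1-C2 forms. It also lowers C2-N9 from a triple to a double bond and moves the double bonds of the carbon chain: C1-C4 rises to a double bond, C7-C10 rises to a double bond, and C4-C7 drops to a single bond. In the product, C2 carries the former H1 beside the propyl group, C1 is a methylene end, and neither N9 nor C10 bears a formal charge.

Two conventions apply from here on. Energies are given in electronic energy at B3LYP-D3(BJ)/def2-SVP in the gas phase and a barrier is counted from the minimum at the reactant end of the path, unless something else is named. Bond orders are Wiberg bond orders in the IAO basis and charges are IAO charges.

The atoms to look at are H1 and its two partners, C1 and C2. 2% into the stretch of the path in which the bonds change, the electronic energy at B3LYP-D3(BJ)/def2-SVP in the gas phase stands at 3.6 kcal/mol above the minimum at the reactant end of the path; H1-C2 is 2.08 Å long (bond order 0.05), H1-C1 is 1.11 Å long (0.89).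

How high is the barrier to carrying H1 across to C2? The calculation arrives at a barrier that comes to 10.3 kcal/mol above the minimum at the reactant end of the path, in electronic energy at B3LYP-D3(BJ)/def2-SVP in the gas phase. Beside it stands a barrier that comes to 13.6 kcal/mol above the minimum at the reactant end of the path, in electronic energy at ωB97M-V/def2-TZVP//B3LYP-D3(BJ)/def2-SVP in the gas phase. The path runs in one stage.

Where does the transition state lie? The transition state is reached at 62% of the stretch of the path in which the bonds change.

And how far have the bonds come at that saddle point? Judged by how far the bond changes have come at the transition state, 45% on average (under 40% early, over 60% late), the transition state is central; the per cent of the stretch says where it lies on the way, which is another measure.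

The bonds to look at next are again H1-C2 and H1-C1, now on the far side of the saddle point. 76% into the stretch of the path in which the bonds change, the electronic energy at B3LYP-D3(BJ)/def2-SVP in the gas phase stands at 4.6 kcal/mol above the minimum at the reactant end of the path; H1-C2 is 1.16 Å long (bond order 0.73), H1-C1 is 1.62 Å long (0.19).

At 76% of that stretch the path is not yet at its end: the energy there lies 23.0 kcal/mol above the minimum at the product end of the path. The calculation gives a reaction energy that comes to -18.4 kcal/mol between the minima at the two ends of the path, in electronic energy at B3LYP-D3(BJ)/def2-SVP in the gas phase.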